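What sits on and next to the reacting atoms? The drawing settles that much: `CO[C:4]1=[CH:5][C@H:6]2[C:1](=O)[O:11][C@@H:10]1[C:7](Br)=[C:9]2C>>CO[c:4]1[cH:5][cH:6][c:9](C)[c:7](Br)[cH:10]1.O=[C:1]=[O:11]`. C6 carries the carbonyl carbon C1, and C10 carries the oxygen O11; C1 and O11 are joined to each other, so a lactone bridge spans C6 and C10. Next to C10 stand C4, with the methoxy group, and C7, with the bromine. Next to C6 stand C5 and C9, and C9 bears the methyl group. C6-C1 and C10-O11 are the two bonds that break, and C1 leaves with O11 and its carbonyl oxygen as carbon dioxide.

As drawn, from left to right, this step is a retro-Diels-Alder loss of carbon dioxide from the bicyclic adduct of a 2-pyrone and an alkyne.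

What could be said from the structures alone? The forecaster reasoned that a new benzene ring and a very stable carbon dioxide should pay for the step. It expected a strongly downhill reaction, with the opening of the bicyclic cage adding to the drive. The forecaster pictured both bridge bonds stretching before the ring gains its stabilisation, and it expected a real barrier for that reason.

A sceptic wants to know two things here: how high the saddle point lies, and what exactly that height is measured in. Before any number, the terms have to be fixed: the level is ωB97M-V/def2-TZVP//B3LYP-D3(BJ)/def2-SVP in the gas phase and the energies are given in electronic energy, unless something else is named; a barrier is counted from the reactant at its lowest located minimum. The climb comes out as a 22.6 kcal/mol barrier in electronic energy above the reactant at its lowest located minimum at ωB97M-V/def2-TZVP//B3LYP-D3(BJ)/def2-SVP in the gas phase. The blind forecast of 28.0 kcal/mol for the barrier in electronic energy above the reactant at its lowest located minimum at ωB97M-V/def2-TZVP//B3LYP-D3(BJ)/def2-SVP in the gas phase lies 5.4 kcal/mol over the calculated value.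

Is that bare figure the one to quote? First comes a 20.6 kcal/mol barrier in electronic energy with zero-point energy above the reactant at its lowest located minimum at ωB97M-V/def2-TZVP//B3LYP-D3(BJ)/def2-SVP in the gas phase. Next stands a 20.7 kcal/mol barrier in enthalpy above the reactant at its lowest located minimum at ωB97M-V/def2-TZVP//B3LYP-D3(BJ)/def2-SVP in the gas phase. The free energy of activation is the difference in free energy between the saddle point and the reactant, the quantity that enters the rate of a step. The harmonic treatment gives a 20.3 kcal/mol barrier in free energy (harmonic, 1 atm) above the reactant at its lowest located minimum at ωB97M-V/def2-TZVP//B3LYP-D3(BJ)/def2-SVP in the gas phase. What happens when the low modes are handled with care? The calculation then has a 20.4 kcal/mol barrier in free energy (low modes after Grimme, 1 atm) above the reactant at its lowest located minimum at ωB97M-V/def2-TZVP//B3LYP-D3(BJ)/def2-SVP in the gas phase. And does the standard state matter? The harmonic figure becomes a 20.3 kcal/mol barrier in free energy (harmonic, 1 M) above the reactant at its lowest located minimum at ωB97M-V/def2-TZVP//B3LYP-D3(BJ)/def2-SVP in the gas phase. The low-mode figure becomes a 20.4 kcal/mol barrier in free energy (low modes after Grimme, 1 M) above the reactant at its lowest located minimum at ωB97M-V/def2-TZVP//B3LYP-D3(BJ)/def2-SVP in the gas phase.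

From where has all this been counted? The reactant end of the path is a starting point of its own, and from there the calculation counts a 22.6 kcal/mol barrier in electronic energy above the minimum at the reactant end of the path at ωB97M-V/def2-TZVP//B3LYP-D3(BJ)/def2-SVP in the gas phase.

Where does the step lead? The path ends with a reaction energy in electronic energy between the minima at the two ends of the path at ωB97M-V/def2-TZVP//B3LYP-D3(BJ)/def2-SVP in the gas phase that comes to -44.2 kcal/mol. The geometry's own method has a reaction energy in electronic energy between the minima at the two ends of the path at B3LYP-D3(BJ)/def2-SVP in the gas phase that comes to -49.4 kcal/mol. The relaxed products show a reaction energy in electronic energy between the separate, relaxed molecules of the two sides at ωB97M-V/def2-TZVP//B3LYP-D3(BJ)/def2-SVP in the gas phase that comes to -40.8 kcal/mol. The blind forecast of -45.0 kcal/mol for the reaction energy in electronic energy between the separate, relaxed molecules of the two sides at ωB97M-V/def2-TZVP//B3LYP-D3(BJ)/def2-SVP in the gas phase lies 4.2 kcal/mol under the calculated value.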